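`C[C:9](C)([S@@+:2](c1ccco1)[CH2-:3])[CH3:6]>>c1coc([S:2][CH3:3])c1.C[C:9](C)=[CH2:6]`

`C[C:9](C)([S@@+:2](c1cc(F)cc(F)c1)[CH2-:3])[CH3:6]>>Fc1cc(F)cc([S:2][CH3:3])c1.C[C:9](C)=[CH2:6]`

One class holds both reactions shown: taken from left to right as drawn, either one is an alpha',beta elimination of a free sulfonium ylide over five centres, the ylide carbon taking the beta hydrogen, giving an alkene and a sulfide.

The one thing that differs between the two starting molecules is the ring on S2: the 2-furyl member has a five-membered furan ring there, and the 3,5-difluorophenyl member has a six-membered benzene ring bearing two fluorines. On the left-hand side of each reaction stands a single molecule, with S2 carrying a positive formal charge and bonded to the ring, to C3 and to C9. C3 is a methylene carbon with a negative formal charge. C9 is the central carbon of a tert-butyl group, and C6 is one of its three methyl carbons, with H6 on it. On the right-hand side stand two molecules: a neutral sulfide, in which C3 is a methyl carbon on S2, and an alkene with no sulfur in it. In both reactions H6-C3 is a new bond, H6-C6 and C9-S2 are lost, and C6-C9 rises to a double bond. The changed ring sits directly on S2, an atom whose bonds change, on both sides of each reaction. In the 2-furyl member the ring oxygen is next to the carbon bonded to S2; in the 3,5-difluorophenyl member the two fluorines are further off, each on a ring carbon two bonds from that carbon.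

For both members the reaction energy is taken between the separate, relaxed molecules of the two sides, right-hand side less left-hand side; two reaction energies within 1.0 kcal/mol of each other are too close to call; otherwise the more negative one is named as the lower; structures are not part of the comparison: reactants and products are those optimised at B3LYP-D3(BJ)/def2-SVP for both levels; gas phase and electronic energy are common to the four reaction energies.

At B3LYP/def2-SVP the 2-furyl member shows a reaction energy of -42.4 kcal/mol, the 3,5-difluorophenyl member one of -44.1 kcal/mol; the difference comes to 1.7 kcal/mol, and the lower value belongs to the 3,5-difluorophenyl member.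

For the reaction energy at B3LYP-D3(BJ)/def2-SVP the calculation returns -32.8 kcal/mol for the 2-furyl member and -33.6 kcal/mol for the 3,5-difluorophenyl member: a difference of 0.8 kcal/mol, too close to call.

The difference, the 3,5-difluorophenyl member's reaction energy less the 2-furyl member's, is itself a reaction energy: that of a formal exchange, the 3,5-difluorophenyl member's reaction run forwards and the 2-furyl member's run backwards.

As the level changes, the 2-furyl member's reaction energy shifts by +9.6 kcal/mol, the 3,5-difluorophenyl member's by +10.5 kcal/mol; the difference reads -1.7 kcal/mol at B3LYP/def2-SVP and -0.8 kcal/mol at B3LYP-D3(BJ)/def2-SVP and so changes by 0.9 kcal/mol.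

The count for this class covers 45 pairs built from 38 reactions: by size, reaction energies shift by 9.6 kcal/mol in the median and differences change by 0.6 kcal/mol; eight in ten differences change by no more than 1.4 kcal/mol; a lower member can be named at B3LYP/def2-SVP in 35 pairs: at B3LYP-D3(BJ)/def2-SVP the same member is lower in 32, the other in none, and the call is too close in 3; this pair was itself counted for the class.

For a pair of the class that was not counted, the difference at B3LYP/def2-SVP is kept as the estimate at B3LYP-D3(BJ)/def2-SVP, with 1.4 kcal/mol either way covering eight cases out of ten; the ranking is kept in 32 of 35 ranked pairs; single reaction energies are shifted at least twice as much, 9.6 kcal/mol against 0.6 kcal/mol in the median; agreement between the two settings is counted; the accuracy of either level is a separate matter.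

In this pair the difference changes by 0.9 kcal/mol, within the rule's 1.4 kcal/mol; the ranking that can be given at B3LYP/def2-SVP, with the 3,5-difluorophenyl member lower, is too close to call at B3LYP-D3(BJ)/def2-SVP.

How often such an estimate holds was counted on some computed cases of the class; for further cases it may hold less often.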